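The question: what does the step `c1c(ccc(c1)N(C)c1nc(=O)c2c(s1)[n:5]ccc2)C(O)=O.c1cc(ccc1[CH2:7][Br:6])F>>s1c(N(c2ccc(cc2)C(O)=O)C)nc(=O)c2ccc[n+:5](c21)[CH2:7]c1ccc(F)cc1.[Br-:6]` cost, and how long are the two changing bonds at its transition state?

The forecaster could see the structures, the bonds that change, the level and the medium; it could see no number of the calculation. In kind, the step is a substitution of halide by a pyridine-type nitrogen. The substrate is built on two fused six-membered rings. One of them holds N5, and the other holds a sulfur atom, a second ring nitrogen and a carbonyl group. That other ring also carries an amino nitrogen with a methyl group and a phenyl ring, and the phenyl ring bears a carboxylic acid group in the para position. In the fluorobenzyl bromide, C7 is a methylene carbon between a para-fluorophenyl ring and Br6. N5-C7 forms and C7-Br6 breaks. In the product N5 carries the fluorobenzyl group and a formal positive charge, and bromide is an anion.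

The forecaster reasoned that two neutral partners giving a cation and a bromide anion should make a costly step. It reasoned that only the attraction inside the developing ion pair would help. It expected the benzylic position to lower the barrier relative to a simple alkyl bromide. The forecaster thought that the carbonyl and the imine-like nitrogen of the fused ring should leave the lone pair of N5 less available than in plain pyridine. It expected the large conjugated system to offset part of this weakness by delocalising the developing positive charge. It expected benzylic substitution to give a transition state with both bonds extended. The forecaster reasoned that C7-Br6 should be stretched beyond its normal length. It expected N5-C7 to be long compared with its final length. The forecaster concluded with a figure for the barrier and a length for each of the two bonds.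

Energies and structures were obtained with the neural network potential OrbMol v2. Counting starts at the partners' complex, with gas-phase electronic energy, save where noted. For the height of the step, the calculation gives a 36.3 kcal/mol barrier. The blind guess of 24.0 kcal/mol for the barrier lay 12.3 kcal/mol too low. The barrier is that of a single initial conformer.

The charges and the Wiberg bond orders come from GFN2-xTB. The saddle point has an N5-C7 bond order of 0.42 in the transition state and a C7-Br6 bond order of 0.41.

Now the breaking bond, C7-Br6. The optimised reactants have a C7-Br6 distance of 1.96 Å at the reactant end, and the saddle point has a C7-Br6 separation of 2.65 Å in the transition structure. The forecast of 2.50 Å for C7-Br6 proved 0.15 Å too short.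

The forming bond is N5-C7. The product has N5-C7 of length 1.48 Å at the path's product end, and the saddle point shows an N5-C7 length of 1.91 Å at the saddle point. The guess of 2.05 Å for N5-C7 ended up 0.14 Å too long. The potential imitates ωB97M-V with def2-TZVPD.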